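Question: for the loss of methanol from `COCN(N)C=O`, how high is the barrier, how long are the changing bonds at the saddle point, and where on the path does that saddle point lie?

The forecaster thought at once of an elimination at one carbon. Read from the labelled reaction `C[O:1][CH2:4][N:5](N)C=O>>[H]/[C-:4]=[N+:5](\N)C=O.C[OH:1]`, both bonds that break sit on C4. C4-H4 breaks, C4-O1 breaks, and O1-H4 forms, so that `C[OH:1]` leaves and `[H]/[C-:4]=[N+:5](\N)C=O` remains, drawn with a negative formal charge on C4 and a positive one on N5. The reacting atoms C4, O1 and H4 make a ring of three atoms at the transition state.

The forecaster reasoned that a hydrogen shift inside so small a ring should be costly, since the hydrogen would have to cross an acute angle and the divalent carbon left behind should be high in energy. It reasoned that the lone pair on N5 could donate into the emptying orbital on C4, and that this should be the main relief. The forecaster argued that the formyl group on N5 would compete for that lone pair, and that the amino group on N5 should weaken the donation further. The forecaster judged that the methoxy oxygen should accept the proton readily, and that the stable methanol fragment should keep the cost below that of an unassisted migration of hydrogen. From this balance the forecaster concluded that the barrier should be high. The forecaster assumed that the saddle point should look like the products, since it thought the products to lie above the reactant. One would then expect the carbon-oxygen bond to be stretched a long way at the saddle point. The new bond from oxygen to hydrogen should by the same reasoning be there already, though still stretched.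

Now the calculation, beginning with geometry. In the reactant minimum the optimised structure has a C4-O1 distance of 1.41 Å at the reactant end of the path and a C4-H4 distance of 1.11 Å. At the saddle point the bond to the leaving oxygen shows a C4-O1 distance of 2.12 Å at the transition state. On this length, the forecast of 2.02 Å for C4-O1 came out 0.10 Å too short, which counts as a hit. The migrating hydrogen stands between its two partners, with a C4-H4 distance of 1.24 Å and an O1-H4 distance of 1.26 Å. The forecast of 1.25 Å for O1-H4 came out 0.01 Å too short, which counts as a hit. In methanol at the far end the calculation finds an O1-H4 distance of 0.98 Å at the product end of the path. The saddle point carries a single imaginary frequency of 1234i cm-1. Within that mode, O1-H4 makes up 71% of the stretching of the three forming and breaking bonds in the imaginary mode, and C4-O1 makes up 0% of the stretching of the three forming and breaking bonds in the imaginary mode.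

The next question is how far each bond has come. A convention is needed here: by bond order is meant the Wiberg bond order in the IAO basis, by charge the IAO charge, at B3LYP-D3(BJ)/def2-SVP. For the bond to oxygen, C4-O1 stands at 57% of its change in bond order at the transition state. For the two bonds to hydrogen, C4-H4 stands at 41% of its change in bond order, and O1-H4 stands at 39% of its change in bond order. The bond from C4 to nitrogen has a C4-N5 bond order of 1.38. The charges tell where the electrons sit: C4 carries 0.07 e on C4 at the reactant end of the path and -0.17 e on C4 at the transition state. Oxygen carries -0.39 e on O1 at the reactant end of the path and -0.54 e on O1 at the transition state. Averaged over the ring, the three forming and breaking bonds have made 46% of their change in bond order on average. Concerning the place of the saddle point on the path, the blind forecast that the transition state would be late does not hold: this is a central transition state.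

Last comes the energy. For all energies here, the level is ωB97M-V/def2-TZVP//B3LYP-D3(BJ)/def2-SVP in the gas phase and the energies are given in electronic energy, unless something else is named; a barrier is counted from the minimum at the reactant end of the path. The products end gives a reaction energy in electronic energy between the minima at the two ends of the path at ωB97M-V/def2-TZVP//B3LYP-D3(BJ)/def2-SVP in the gas phase that comes to 54.8 kcal/mol. The geometry level itself yields a barrier of 65.4 kcal/mol in electronic energy above the minimum at the reactant end of the path at B3LYP-D3(BJ)/def2-SVP in the gas phase. A second functional yields a barrier of 72.5 kcal/mol in electronic energy above the minimum at the reactant end of the path at M06-2X/def2-TZVP//B3LYP-D3(BJ)/def2-SVP in the gas phase. The answer to the first part of the question is a barrier of 69.5 kcal/mol in electronic energy above the minimum at the reactant end of the path at ωB97M-V/def2-TZVP//B3LYP-D3(BJ)/def2-SVP in the gas phase. Against this value, the blind forecast of 53.0 kcal/mol for the barrier in electronic energy above the minimum at the reactant end of the path at ωB97M-V/def2-TZVP//B3LYP-D3(BJ)/def2-SVP in the gas phase came out 16.5 kcal/mol too low.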